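`[BH3-:6][NH3+:1].C/[N:4]=[CH:8]/CC(F)(F)F`

Look first at what sits on the atoms that will react. In the left-hand molecule, B6 is joined to N1. B6 carries a formal negative charge and three hydrogens, H6 among them, while N1 carries a formal positive charge and three hydrogens, H1 among them. In the other molecule, N4 bears a methyl group and is double-bonded to C8. C8 bears one hydrogen and a methylene group, and that methylene group leads on to the trifluoromethyl group.

Here is the reaction as drawn: `[BH3-:6][NH3+:1].C/[N:4]=[CH:8]/CC(F)(F)F>>[BH2:6][NH2:1].C[NH:4][CH2:8]CC(F)(F)F`

The step drawn here, read from left to right, is a transfer of two hydrogens from an amine borane to an imine.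

Which bonds have to change? H1-N1 breaks and H1-N4 forms. B6-H6 breaks and H6-C8 forms. C8-N4 drops to a single bond.

Where do the structures come from? The saddle point and the minima on both sides were optimised at B3LYP-D3(BJ)/def2-SVP in gas phase, and every other level you will meet today is a single point on those geometries. Two questions are open. How high is the barrier, and how far does that number differ from level to level?

Energies are given in electronic energy at B3LYP-D3(BJ)/def2-SVP in the gas phase and a barrier is counted from the separated molecules, unless something else is named.

Start with the level that produced the structures: you get a barrier of 5.2 kcal/mol at B3LYP-D3(BJ)/def2-SVP in the gas phase, in electronic energy, above the separated molecules. Now change the basis set alone, and on the same geometries you get a barrier of 7.8 kcal/mol at B3LYP-D3(BJ)/6-31G(d)//B3LYP-D3(BJ)/def2-SVP in the gas phase, in electronic energy, above the separated molecules. The next level keeps that basis set and leaves out the dispersion term, and it comes to a barrier of 14.2 kcal/mol at B3LYP/6-31G(d)//B3LYP-D3(BJ)/def2-SVP in the gas phase, in electronic energy, above the separated molecules.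

What about a different basis set and other functionals? Take three of them, one after another. The first brings a barrier of 6.6 kcal/mol at PBE0-D3(BJ)/def2-TZVP//B3LYP-D3(BJ)/def2-SVP in the gas phase, in electronic energy, above the separated molecules. The second brings a barrier of 11.3 kcal/mol at M06-2X/def2-TZVP//B3LYP-D3(BJ)/def2-SVP in the gas phase, in electronic energy, above the separated molecules. The third brings a barrier of 13.1 kcal/mol at ωB97M-V/def2-TZVP//B3LYP-D3(BJ)/def2-SVP in the gas phase, in electronic energy, above the separated molecules.

Now turn to the two ends of the step, and keep the same order of levels. What separates the left side from the right? You begin with a -29.2 kcal/mol reaction energy at B3LYP-D3(BJ)/def2-SVP in the gas phase, in electronic energy, between the separate, relaxed molecules of the two sides. The two levels with the other basis set give a -27.4 kcal/mol reaction energy at B3LYP-D3(BJ)/6-31G(d)//B3LYP-D3(BJ)/def2-SVP in the gas phase, in electronic energy, between the separate, relaxed molecules of the two sides and a -26.8 kcal/mol reaction energy at B3LYP/6-31G(d)//B3LYP-D3(BJ)/def2-SVP in the gas phase, in electronic energy, between the separate, relaxed molecules of the two sides. The remaining three levels give a -28.4 kcal/mol reaction energy at PBE0-D3(BJ)/def2-TZVP//B3LYP-D3(BJ)/def2-SVP in the gas phase, in electronic energy, between the separate, relaxed molecules of the two sides, a -30.2 kcal/mol reaction energy at M06-2X/def2-TZVP//B3LYP-D3(BJ)/def2-SVP in the gas phase, in electronic energy, between the separate, relaxed molecules of the two sides and a -29.0 kcal/mol reaction energy at ωB97M-V/def2-TZVP//B3LYP-D3(BJ)/def2-SVP in the gas phase, in electronic energy, between the separate, relaxed molecules of the two sides.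

Back to the barrier, then. How far does each level stand from the one that produced the structures? Go through them in the same order, and write each shift down as you go.

Take the basis set change first: in electronic energy in the gas phase, the change from B3LYP-D3(BJ)/def2-SVP to B3LYP-D3(BJ)/6-31G(d)//B3LYP-D3(BJ)/def2-SVP raises the barrier, counted from the separated molecules, by 2.6 kcal/mol. Next, in electronic energy in the gas phase, the change from B3LYP-D3(BJ)/def2-SVP to B3LYP/6-31G(d)//B3LYP-D3(BJ)/def2-SVP raises the barrier, counted from the separated molecules, by 9.0 kcal/mol. For the first of the three other functionals, in electronic energy in the gas phase, the change from B3LYP-D3(BJ)/def2-SVP to PBE0-D3(BJ)/def2-TZVP//B3LYP-D3(BJ)/def2-SVP raises the barrier, counted from the separated molecules, by 1.4 kcal/mol. For the second, in electronic energy in the gas phase, the change from B3LYP-D3(BJ)/def2-SVP to M06-2X/def2-TZVP//B3LYP-D3(BJ)/def2-SVP raises the barrier, counted from the separated molecules, by 6.1 kcal/mol. And for the third, in electronic energy in the gas phase, the change from B3LYP-D3(BJ)/def2-SVP to ωB97M-V/def2-TZVP//B3LYP-D3(BJ)/def2-SVP raises the barrier, counted from the separated molecules, by 7.9 kcal/mol.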